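Given `COC(=O)[N:5]=[C:3]=O.[CH4:2]>>COC(=O)[NH:5][C:3](=O)[CH3:2]`, with C2-C3 and N5-H2 to be made and C2-H2 to be broken, how far is the barrier of this step corrected, and what margin stays for a further step of its kind?

A carbon-carbon bond forms, a hydrogen-nitrogen bond forms, a carbon-hydrogen bond breaks and a carbon-nitrogen double bond becomes a single bond: this pattern the step shares with the other members of its class, steps that start from two molecules, all from a public data set, all recomputed at one level. The sorting looks at the changing bonds and at which of them share an atom, at nothing beyond in the molecules; the members hold up to 10 non-hydrogen atoms.

C2-H2 is a bond of methane, `[CH4:2]`: C2 is the methane carbon, and besides H2 it bears three further hydrogens. N5 and C3 belong to the isocyanate `COC(=O)[N:5]=[C:3]=O`, in which N5-C3 is a double bond. N5 also bears a methoxycarbonyl group, and C3 bears a doubly bonded oxygen. The methane carbon C2 attaches to C3 as C2-C3 forms, and H2 passes to N5 as N5-H2 forms. C2-H2 breaks in the same step, and N5-C3 drops to a single bond. At the saddle point the reacting atoms C2, C3, N5 and H2 form a ring of four atoms. In the product `COC(=O)[NH:5][C:3]([CH3:2])=O`, N5 bears the former H2 and stands between the methoxycarbonyl group and a new acetyl group, which is built from C3, its oxygen and C2 with its three remaining hydrogens.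

One level throughout, B3LYP-D3(BJ)/def2-SVP, gas phase, geometries and harmonic frequencies included; in this class two molecules meet at the saddle point; each barrier is taken from the separated molecules. A barrier with zero-point energy is the electronic barrier plus the change in the energy that vibrations retain at absolute zero. With zero-point energy the barrier of this step reads 64.6 kcal/mol, in electronic energy 66.3 kcal/mol: they differ by the correction, -1.7 kcal/mol. Counted over 75 of the class's steps, the correction has a median of -1.8 kcal/mol; the middle four fifths reach from -2.5 kcal/mol to -0.5 kcal/mol; the step told here lies inside that range. With 1.8 kcal/mol taken off, the electronic barrier met the barrier with zero-point energy within 1.3 kcal/mol in at least four of five counted steps; the same serves for a further step of the class. 66.3 kcal/mol less 1.8 kcal/mol leaves 64.5 kcal/mol; computed: 64.6 kcal/mol; the gap, 0.1 kcal/mol, lies inside the margin.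

How often such an estimate holds was counted on some computed cases of the class; for further cases it may hold less often.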